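Could you take me through this step, from the groups at its reacting atoms to the bonds that are new on the product side?

Gladly. The groups are the place to begin, and they can be read straight from the drawing: `[CH:7]#[N+:9][O-:4].CC(=O)/[CH:5]=[CH:8]/C(C)C>>CC(=O)[C@@H:5]1[O:4][N:9]=[CH:7][C@H:8]1C(C)C`. The step drawn here, read from left to right, is a 1,3-dipolar cycloaddition of a nitrile oxide to an alkene.

In the alkene, C5 bears an acetyl group and one hydrogen, and C8 bears an isopropyl group and one hydrogen, with the two groups drawn trans across the C8-C5 double bond. The nitrile oxide is a chain of three atoms: C7 bears one hydrogen and is triple-bonded to N9, and N9, with a formal plus charge, is singly bonded to O4, with a formal minus charge.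

Two bonds are new on the product side: C7-C8 and O4-C5. They close a five-membered ring of O4, N9, C7, C8 and C5, and this ring compound is the single molecule on the right. No drawn bond is gone outright: C8-C5 drops to a single bond, and C7-N9, triple on the left, is a double bond on the right. Neither formal charge remains in the product. C5 and C8 are stereocentres as drawn.

The comparison is of electronic energies in the gas phase; a reaction energy is the difference between the separate, relaxed molecules of the two sides; the two levels differ in how the energy is computed, not in the structures: the geometries are those of B3LYP-D3(BJ)/def2-SVP. For this step the calculation gives a reaction energy of -34.4 kcal/mol at B3LYP/def2-SVP and of -41.3 kcal/mol at B3LYP-D3(BJ)/def2-SVP; that is a shift of -6.9 kcal/mol. Over 1,539 counted steps of this class, the same change of level shifts the reaction energy by -7.3 kcal/mol in the median, by -8.8 kcal/mol to -5.9 kcal/mol in eight of ten; this step, one of those counted, lies inside that span. With a further step of this class in hand, the estimate of the reaction energy at B3LYP-D3(BJ)/def2-SVP is the value at B3LYP/def2-SVP less 7.3 kcal/mol; 1.5 kcal/mol is the margin (how far that span reaches from its median); that margin is on the change of level alone. Applied to this step, the rule turns -34.4 kcal/mol into -41.7 kcal/mol (less 7.3 kcal/mol); the value computed at B3LYP-D3(BJ)/def2-SVP is -41.3 kcal/mol, 0.4 kcal/mol away, inside the margin.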